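How far along its path does the saddle point lie when this bicyclic compound gives off dinitrogen, and does it stand where the others of its kind stand?

Let us begin at the reactant end of the path, before any bond has started to change. The step as drawn runs `CC(C)(C)OC(=O)[C@H]1C[C@H:5]2[N:9]=[N:8][C@@H:1]1[CH:2]=[N:4]2>>CC(C)(C)OC(=O)[C@H]1C[CH:5]=[N:4][CH:2]=[CH:1]1.[N:8]#[N:9]`. As drawn, from left to right, this step is a retro-Diels-Alder loss of dinitrogen from the bicyclic adduct of an azine and an alkene.

Take the reactant slowly, atom by atom, and start from its two bridgeheads. These are the carbons C1 and C5, and three bridges of two atoms each run between them. One bridge is the nitrogen pair: N8 stands on C1, N9 stands on C5, and a double bond joins N8 to N9. Another bridge holds C2 and N4, drawn with a double bond between them: C2 stands on C1 and N4 stands on C5. The remaining bridge holds two carbons that carry no label. One of them is bonded to C1 and bears the tert-butyl ester group along with one hydrogen. The other is a methylene carbon bonded to C5.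

Now look at what the reacting atoms themselves carry. C1, C5 and C2 each bear one hydrogen, and N4 bears none. The ester group stands on no labelled atom: it sits one carbon away from C1. On the other side, C5 has the methylene carbon as its neighbour. So the two ends of the nitrogen bridge are flanked differently as drawn.

Next come the bonds. Two bonds break, C1-N8 and N9-C5, and no new bond between separate atoms forms. The nitrogen pair leaves as a molecule of dinitrogen, and N8-N9 rises to a triple bond. The atoms left behind make up one six-membered ring of five carbons and one nitrogen. Inside that ring, C1-C2 rises to a double bond, C5-N4 rises to a double bond, and N4-C2 drops to a single bond. Walk round the product ring from the ester-bearing carbon and you meet the methylene carbon, C5, N4, C2, C1, and then the ester-bearing carbon again, which still carries its hydrogen and its ester group.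

How far a bond has come means the share that it has made of its change in Wiberg bond order between the path's two ends; energies are electronic, at B3LYP-D3(BJ)/def2-SVP, in the gas phase, counted from the minimum at the reactant end of the path. This step's barrier is 7.4 kcal/mol and its reaction energy -33.7 kcal/mol. The saddle point has C1-N8 at 1.87 Å (bond order 0.56) and N9-C5 at 1.78 Å (bond order 0.60). On the mean the two breaking bonds have come 38% of their way at the saddle point; the 376 steps of its class computed alike show a median of 39%, eight of ten between 36% and 42%: this step lies inside that span. These steps split at their median reaction energy, -35.3 kcal/mol: the more downhill half has its saddle points at a median of 38%, the other half at 39%: within a point of each other: in this class the two halves do not part; this step is of the less downhill half. Beside two other classes computed alike, from the most downhill on, each with its median reaction energy and the median of how far the bonds have come at its saddle points: this step's own class, 376 steps: -35.3 kcal/mol, 39%; 54 steps of the kind a 1,4-shift of a hydrogen from the syn alkyl group of a carbonyl oxide to its end oxygen: -17.3 kcal/mol, 44%; 70 steps of the kind a sulfoxide syn elimination: +1.4 kcal/mol, 50%. A next step of this step's class has 3 points to allow for around the class's median: eight of ten or more of its steps keep within that. At the more reliable ωB97M-V/def2-TZVP the median reaction energy for the sulfoxide syn elimination would be about +10 kcal/mol in place of +1.4 kcal/mol.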